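The two bonds to make in `C/[N+:6]([CH2-:9])=[CH:3]/C#N.CN(C)[CH:4]=[CH2:1]>>CN(C)[C@@H:4]1[CH2:9][N:6](C)[C@@H:3](C#N)[CH2:1]1` are C3-C1 and C9-C4, and what gets given up is one double bond in each molecule. The step drawn here, read from left to right, is a 1,3-dipolar cycloaddition of an azomethine ylide to an alkene.

The ylide `[CH2-:9]/[N+:6](C)=[CH:3]\C#N` has a reacting chain of three atoms: C9, N6 and C3. C9 is a methylene end with a formal negative charge. N6 carries the formal positive charge and a methyl group, and it is double-bonded to C3. C3 bears one hydrogen and the cyano group. The alkene `[CH2:1]=[CH:4]N(C)C` has two reacting carbons: C1 is a methylene end, and C4 bears one hydrogen and the dimethylamino group. The double bond C1-C4 drops to a single bond, and the ylide's carbon-nitrogen double bond becomes a single bond as well. The product `CN(C)[C@H:4]1[CH2:1][C@H:3](C#N)[N:6](C)[CH2:9]1` is neutral and has a new five-membered ring running C1, C3, N6, C9, C4. In that ring C1 and C9 are methylene groups, C3 bears the cyano group, C4 bears the dimethylamino group, and N6 bears the methyl group.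

The two barriers told here count from the separated molecules; in this class two molecules meet at the saddle point; all at B3LYP-D3(BJ)/def2-SVP in the gas phase, the geometries and harmonic frequencies too. The transition state computed for this step is the endo one. A barrier with zero-point energy is the electronic barrier plus the change in the energy that vibrations retain at absolute zero. With zero-point energy the barrier of this step reads 7.7 kcal/mol, in electronic energy 6.1 kcal/mol: they differ by the correction, +1.6 kcal/mol. 62 steps of the class are counted: their median correction is +1.6 kcal/mol, and four of five run from +1.2 kcal/mol to +1.8 kcal/mol; this step's correction lies inside that range. For a further step of the class: its electronic barrier plus 1.6 kcal/mol, margin 0.4 kcal/mol: enough in at least four of five counted steps. Here: 6.1 kcal/mol plus 1.6 kcal/mol makes 7.7 kcal/mol, against 7.7 kcal/mol computed: 0.0 kcal/mol apart, inside the margin.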